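How high is the barrier of this step, and what exactly does that one word stand for? Let us take it patiently, beginning with what sits on the reacting atoms. In `CC(C)(C)[N+:8](=[CH2:3])[O-:1]` N8 carries a tert-butyl group, C3 is a methylene end and O1 is the oxygen on N8. In `N#C/[CH:9]=[CH:7]\C#N` C9 and C7 each bear one cyano group. The whole step is drawn as `CC(C)(C)[N+:8](=[CH2:3])[O-:1].N#C/[CH:9]=[CH:7]\C#N>>CC(C)(C)[N:8]1[CH2:3][C@H:9](C#N)[C@H:7](C#N)[O:1]1`. C3-C9 forms and O1-C7 forms, so a five-membered ring closes. The step drawn here, read from left to right, is a 1,3-dipolar cycloaddition of a nitrone to an alkene.

The forecaster reasoned that the two cyano groups would make the alkene a good partner for the nitrone. It reasoned that the nitrone's highest occupied orbital would meet the alkene's low-lying empty orbital. The forecaster expected that turning two pi bonds into two sigma bonds would release energy. The forecaster thought that the weak nitrogen-oxygen single bond would temper that gain, and that the lost conjugation of the cyano groups would temper it as well.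

Now we need a convention. Energies are given in electronic energy at ωB97M-V/def2-TZVP//B3LYP-D3(BJ)/def2-SVP in the gas phase and a barrier is counted from the separated molecules, unless something else is named. For the exo saddle point the calculation returns a 6.7 kcal/mol barrier at ωB97M-V/def2-TZVP//B3LYP-D3(BJ)/def2-SVP in the gas phase, in electronic energy, above the separated molecules. On the height of this climb: the blind forecast of 12.0 kcal/mol for the barrier in electronic energy above the separated molecules at ωB97M-V/def2-TZVP//B3LYP-D3(BJ)/def2-SVP in the gas phase came out 5.3 kcal/mol too high.

That figure is only the start of a line of kinds of energy. Next comes an 8.2 kcal/mol barrier at ωB97M-V/def2-TZVP//B3LYP-D3(BJ)/def2-SVP in the gas phase, in electronic energy with zero-point energy, above the separated molecules. One place along stands a 7.7 kcal/mol barrier at ωB97M-V/def2-TZVP//B3LYP-D3(BJ)/def2-SVP in the gas phase, in enthalpy, above the separated molecules. Then free energy enters, and the climb comes out as a 21.0 kcal/mol barrier at ωB97M-V/def2-TZVP//B3LYP-D3(BJ)/def2-SVP in the gas phase, in free energy (harmonic, 1 atm), above the separated molecules. The low modes get their own treatment in a 21.6 kcal/mol barrier at ωB97M-V/def2-TZVP//B3LYP-D3(BJ)/def2-SVP in the gas phase, in free energy (low modes after Grimme, 1 atm), above the separated molecules.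

The standard state of a free energy is the reference assigned to each species, a fixed concentration for dissolved molecules and a fixed pressure for gases. On the concentration reference the calculation has a 19.1 kcal/mol barrier at ωB97M-V/def2-TZVP//B3LYP-D3(BJ)/def2-SVP in the gas phase, in free energy (harmonic, 1 M), above the separated molecules. Its partner is a 19.7 kcal/mol barrier at ωB97M-V/def2-TZVP//B3LYP-D3(BJ)/def2-SVP in the gas phase, in free energy (low modes after Grimme, 1 M), above the separated molecules.

Now hold the geometries still and change only the method. With the saddle point and the minima on both sides kept as optimised at B3LYP-D3(BJ)/def2-SVP, the barrier in electronic energy above the separated molecules in the gas phase comes to 2.9 kcal/mol at B3LYP-D3(BJ)/def2-SVP, 7.5 kcal/mol at B3LYP-D3(BJ)/def2-TZVP, 7.6 kcal/mol at M06-2X/def2-TZVP, 6.6 kcal/mol at ωB97X-D/6-311+G(d,p) and 6.7 kcal/mol at ωB97M-V/def2-TZVP. Taken one at a time, in electronic energy in the gas phase, the change from B3LYP-D3(BJ)/def2-SVP to B3LYP-D3(BJ)/def2-TZVP//B3LYP-D3(BJ)/def2-SVP raises the barrier, counted from the separated molecules, by 4.6 kcal/mol. Likewise, in electronic energy in the gas phase, the change from B3LYP-D3(BJ)/def2-SVP to M06-2X/def2-TZVP//B3LYP-D3(BJ)/def2-SVP raises the barrier, counted from the separated molecules, by 4.7 kcal/mol. For the third method, in electronic energy in the gas phase, the change from B3LYP-D3(BJ)/def2-SVP to ωB97X-D/6-311+G(d,p)//B3LYP-D3(BJ)/def2-SVP raises the barrier, counted from the separated molecules, by 3.7 kcal/mol.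

The last variation is the medium. At B3LYP-D3(BJ)/def2-SVP, in electronic energy, a conductor-like polarizable continuum model of acetonitrile in place of the gas phase moves the barrier, counted from the separated molecules, by 0.2 kcal/mol: the two values count as about the same; at B3LYP-D3(BJ)/def2-SVP, in electronic energy, the SMD (solvation model based on density) continuum model of acetonitrile in place of the gas phase moves the barrier, counted from the separated molecules, by 0.8 kcal/mol: the two values count as about the same. For the other liquid, at B3LYP-D3(BJ)/def2-SVP, in electronic energy, a conductor-like polarizable continuum model of toluene in place of the gas phase moves the barrier, counted from the separated molecules, by 0.1 kcal/mol: the two values count as about the same; at B3LYP-D3(BJ)/def2-SVP, in electronic energy, the SMD (solvation model based on density) continuum model of toluene in place of the gas phase moves the barrier, counted from the separated molecules, by 0.5 kcal/mol: the two values count as about the same.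

Last, see where the step leads. The step shows a -14.4 kcal/mol reaction energy at B3LYP-D3(BJ)/def2-SVP in the gas phase, in electronic energy, between the minima at the two ends of the path. It also shows a -22.8 kcal/mol reaction energy at ωB97M-V/def2-TZVP//B3LYP-D3(BJ)/def2-SVP in the gas phase, in electronic energy, between the minima at the two ends of the path. The step has a -30.8 kcal/mol reaction energy at ωB97M-V/def2-TZVP//B3LYP-D3(BJ)/def2-SVP in the gas phase, in electronic energy, between the separate, relaxed molecules of the two sides. The blind forecast of -26.0 kcal/mol for the reaction energy in electronic energy between the separate, relaxed molecules of the two sides at ωB97M-V/def2-TZVP//B3LYP-D3(BJ)/def2-SVP in the gas phase came out 4.8 kcal/mol too high.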